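Student: How high is the barrier of `C[C:3]1=[CH:4][C@@H:6](Cc2ccccc2)[O:2]1>>C[C:3](/[CH:4]=[CH:6]/Cc1ccccc1)=[O:2]`, and is there one answer?

Tutor: Start with the bonds. O2-C6 breaks, O2-C3 rises to a double bond, C4-C6 rises to a double bond, and C3-C4 drops to a single bond. Read the left side of the arrow and you see a four-membered ring of one oxygen and three carbons, with a double bond inside it. A methyl group stands on C3 and a benzyl group on C6. The right side has no such ring: in its place is an open chain with a ketone at C3. As drawn, from left to right, this step is a four-electron ring opening of a 2H-oxete.

Your question splits into three. How high does the saddle point stand above the reactant? How does that height move from one kind of energy to the next? And from which minimum do we start counting?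

Every number for this step describes the same saddle point, and the differences lie in how the energy is defined and where the count begins. Before any number, let us agree on the convention: unless something else is named, an energy here is an electronic energy at ωB97M-V/def2-TZVP on geometries from B3LYP-D3(BJ)/def2-SVP in the gas phase, and a barrier is counted from the reactant at its lowest located minimum.

On that convention the calculation finds a 27.6 kcal/mol barrier in electronic energy above the reactant at its lowest located minimum at ωB97M-V/def2-TZVP//B3LYP-D3(BJ)/def2-SVP in the gas phase. Now walk through the other kinds of energy one at a time, beginning with zero-point energy. The step then shows a 25.9 kcal/mol barrier in electronic energy with zero-point energy above the reactant at its lowest located minimum at ωB97M-V/def2-TZVP//B3LYP-D3(BJ)/def2-SVP in the gas phase. Going from electronic energy to electronic energy with zero-point energy at B3LYP-D3(BJ)/def2-SVP in the gas phase lowers the barrier, counted from the reactant at its lowest located minimum, by 1.7 kcal/mol.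

Next comes a 26.1 kcal/mol barrier in enthalpy above the reactant at its lowest located minimum at ωB97M-V/def2-TZVP//B3LYP-D3(BJ)/def2-SVP in the gas phase. Going from electronic energy to enthalpy at B3LYP-D3(BJ)/def2-SVP in the gas phase lowers the barrier, counted from the reactant at its lowest located minimum, by 1.6 kcal/mol.

Then comes free energy, where the computed step has a 24.8 kcal/mol barrier in free energy (harmonic, 1 atm) above the reactant at its lowest located minimum at ωB97M-V/def2-TZVP//B3LYP-D3(BJ)/def2-SVP in the gas phase. Going from electronic energy to free energy (harmonic, 1 atm) at B3LYP-D3(BJ)/def2-SVP in the gas phase lowers the barrier, counted from the reactant at its lowest located minimum, by 2.8 kcal/mol. The treatment of the low modes is the next thing to settle. Changing that treatment gives a 25.4 kcal/mol barrier in free energy (low modes after Grimme, 1 atm) above the reactant at its lowest located minimum at ωB97M-V/def2-TZVP//B3LYP-D3(BJ)/def2-SVP in the gas phase. Going from electronic energy to free energy (low modes after Grimme, 1 atm) at B3LYP-D3(BJ)/def2-SVP in the gas phase lowers the barrier, counted from the reactant at its lowest located minimum, by 2.2 kcal/mol.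

The standard state of a free energy for dissolved species is the fixed reference concentration at which each species is counted. Put on that footing, the step has a 24.8 kcal/mol barrier in free energy (harmonic, 1 M) above the reactant at its lowest located minimum at ωB97M-V/def2-TZVP//B3LYP-D3(BJ)/def2-SVP in the gas phase. The companion figure is a 25.4 kcal/mol barrier in free energy (low modes after Grimme, 1 M) above the reactant at its lowest located minimum at ωB97M-V/def2-TZVP//B3LYP-D3(BJ)/def2-SVP in the gas phase.

From where is all this counted? So far every count began at the zero we agreed on. The path has a further starting point, and the step then shows a 27.9 kcal/mol barrier in electronic energy above the minimum at the reactant end of the path at ωB97M-V/def2-TZVP//B3LYP-D3(BJ)/def2-SVP in the gas phase.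

Where does the step lead? It ends at `CC(=O)/C=C/Cc1ccccc1`. The ring opening has a -23.4 kcal/mol reaction energy in electronic energy between the minima at the two ends of the path at ωB97M-V/def2-TZVP//B3LYP-D3(BJ)/def2-SVP in the gas phase. The step also shows a -26.7 kcal/mol reaction energy in electronic energy between the minima at the two ends of the path at B3LYP-D3(BJ)/def2-SVP in the gas phase.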